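`CO/[CH:7]=[CH:4]/[CH:2]=[CH:6]/C.O=C/[CH:5]=[CH:3]/Cl`

Let us start where the forecaster started, with nothing on the whiteboard but the two drawings. The forecaster reasoned, probably mistakenly, that the methoxy group on C7 pushes electron density toward that end of the four-carbon chain; its π donation goes mainly to C4 and C6. C7 was mistaken for the nucleophilic terminus, which in this chain is the far carbon, C6, and the methyl group on C6 was expected to add only a little density at its own end. For the other molecule, the forecaster argued that the aldehyde group on C5 withdraws density through conjugation, so that C3 would be the electrophilic carbon. The chlorine on C3 was expected to change that polarization only slightly.

From this pairing the forecaster concluded that the contact between C7 and C3 should carry the main interaction. That bond was expected to be the shorter of the two at the saddle point, and C6-C5 was expected to trail as the less polarized pair. The forecaster also thought that the methyl group and the aldehyde group would get in each other's way at that end. For the barrier, the forecaster judged that a chain with a methoxy group should react readily with an alkene that is conjugated to an aldehyde. It reasoned that the substituents on both forming ends and the exo approach would add something to the climb. With one new bond tight and one still long, the forecaster pictured a saddle point in the middle of the path.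

Now we write down what the structures themselves demand. For names, partner A is `C/[CH:6]=[CH:2]/[CH:4]=[CH:7]/OC`, which bears C2, C4, C6 and C7, and partner B is `O=C/[CH:5]=[CH:3]/Cl`, which bears C3 and C5. Two bonds form, C6-C5 and C7-C3, and they close a six-membered carbon ring in the product `CO[C@H:7]1[CH:4]=[CH:2][C@@H:6](C)[C@H:5](C=O)[C@H:3]1Cl`. In the drawing C6-C2 drops to a single bond, C4-C7 drops to a single bond, C5-C3 drops to a single bond, and C2-C4 rises to a double bond. The reacting atoms form a ring of six atoms at the saddle point, in the exo arrangement, and the path has a single stage.

We turn to the geometry, and we take the methoxy end of the ring to begin with. The optimised saddle point has C7-C3 at 2.09 Å at the transition state. For this distance, the forecast of 2.05 Å for C7-C3 is 0.04 Å shorter than the calculated value and counts as a hit. At the methyl end we find C6-C5 at 2.37 Å. The forecast of 2.45 Å for C6-C5 is 0.08 Å longer than the calculated value and counts as a hit.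

Next we ask how high the saddle point lies, and for that we need a convention: the level is ωB97M-V/def2-TZVP//B3LYP-D3(BJ)/def2-SVP in the gas phase and the energies are given in electronic energy, unless something else is named; a barrier is counted from the separated molecules. We also want to see what the choice of functional does to the number. In the calculation, with the saddle point and the minima on both sides kept as optimised at B3LYP-D3(BJ)/def2-SVP, the barrier in electronic energy above the separated molecules in the gas phase comes to 12.3 kcal/mol at B3LYP-D3(BJ)/def2-SVP, 11.6 kcal/mol at B3LYP-D3(BJ)/6-31G(d), 10.6 kcal/mol at PBE0-D3(BJ)/def2-SVP, 16.7 kcal/mol at ωB97X-D/def2-SVP and 18.9 kcal/mol at ωB97M-V/def2-TZVP. On the height of the climb, the blind forecast of 17.0 kcal/mol for the barrier in electronic energy above the separated molecules at ωB97M-V/def2-TZVP//B3LYP-D3(BJ)/def2-SVP in the gas phase lies 1.9 kcal/mol under the calculated value and counts as a hit.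

What holds the two partners in place at this geometry can be split into parts. In that splitting, the 23.1 kcal/mol of electronic energy to distort partner A, the 14.8 kcal/mol of electronic energy to distort partner B and the electronic interaction energy of -25.6 kcal/mol between them add up to the barrier of 12.3 kcal/mol in electronic energy above the separated molecules at B3LYP-D3(BJ)/def2-SVP in the gas phase. Electrons move between the partners as well, and here we fix our terms: by bond order is meant the Wiberg bond order in the IAO basis, by charge the IAO charge, at B3LYP-D3(BJ)/def2-SVP. By that count, partner A has given up 0.22 e of charge at the transition state.

The remaining question is where along the path the saddle point sits, and bond orders are our ruler. At the methoxy end, C7-C3 stands at 44% of its change in bond order at the transition state. At the methyl end, C6-C5 stands at 30% of its change in bond order. Over both ends, the two forming bonds have made 37% of their change in bond order on average. As to the place of the saddle point on the path, the blind forecast that the transition state would be central does not hold: the saddle point is early.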